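The ring comes first. At the saddle point of `Br[c:8]1o[cH:3][cH:5][cH:7]1.O=C1C=C(Br)C(=O)[CH:1]=[CH:4]1>>O=C1C=C(Br)C(=O)[C@H:1]2[C@@:8]3(Br)O[C@H:3]([CH:5]=[CH:7]3)[C@@H:4]12`, six reacting atoms form it: C8, C7, C5, C3, C4 and C1, read around the ring. As drawn, from left to right, this step is a Diels-Alder reaction.

I read the left side now. The first reactant is a five-membered ring with an oxygen between C8 and C3. C8 carries a bromine. C3 carries a hydrogen. The second reactant is a six-membered ring with two carbonyl groups. C1 and C4 each carry a hydrogen, and a double bond joins them. The bromine of that ring stands on the other carbon-carbon double bond.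

Two bonds form: C8-C1 and C3-C4. C8-C7 drops to a single bond. C5-C3 drops to a single bond. C1-C4 drops to a single bond. C7-C5 rises to a double bond. The oxygen then bridges C8 and C3 in the product. The transition state is exo.

I take the saddle point and the minima on both sides as optimised at B3LYP-D3(BJ)/def2-SVP. Every other level here is a single point on those geometries. So I have open questions. What barrier does the step have at the level of its geometry? What barrier does each single point give? What reaction energy stands at each level? How large is each shift in the barrier?

The level is B3LYP-D3(BJ)/def2-SVP in the gas phase, the energies are given in electronic energy and a barrier is counted from the separated molecules, unless something else is named.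

I begin at the geometry's own level. The step has a barrier of 11.9 kcal/mol in electronic energy above the separated molecules at B3LYP-D3(BJ)/def2-SVP in the gas phase. Now the first single point. This saddle point stands at a barrier of 15.7 kcal/mol in electronic energy above the separated molecules at B3LYP-D3(BJ)/def2-TZVP//B3LYP-D3(BJ)/def2-SVP in the gas phase. The second single point puts the step at a barrier of 12.9 kcal/mol in electronic energy above the separated molecules at M06-2X/6-31G(d)//B3LYP-D3(BJ)/def2-SVP in the gas phase. The third brings a barrier of 15.5 kcal/mol in electronic energy above the separated molecules at ωB97M-V/def2-TZVP//B3LYP-D3(BJ)/def2-SVP in the gas phase. The fourth has a barrier of 14.5 kcal/mol in electronic energy above the separated molecules at ωB97X-D/def2-SVP//B3LYP-D3(BJ)/def2-SVP in the gas phase.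

Now the reaction energies, in the same order of levels. The step begins with a reaction energy of -7.6 kcal/mol in electronic energy between the separate, relaxed molecules of the two sides at B3LYP-D3(BJ)/def2-SVP in the gas phase. The first single point gives a reaction energy of -3.0 kcal/mol in electronic energy between the separate, relaxed molecules of the two sides at B3LYP-D3(BJ)/def2-TZVP//B3LYP-D3(BJ)/def2-SVP in the gas phase. The second has a reaction energy of -13.4 kcal/mol in electronic energy between the separate, relaxed molecules of the two sides at M06-2X/6-31G(d)//B3LYP-D3(BJ)/def2-SVP in the gas phase. The third brings a reaction energy of -13.0 kcal/mol in electronic energy between the separate, relaxed molecules of the two sides at ωB97M-V/def2-TZVP//B3LYP-D3(BJ)/def2-SVP in the gas phase. The fourth has a reaction energy of -13.2 kcal/mol in electronic energy between the separate, relaxed molecules of the two sides at ωB97X-D/def2-SVP//B3LYP-D3(BJ)/def2-SVP in the gas phase.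

That leaves the shifts in the barrier. I keep the same order of levels.

Set against B3LYP-D3(BJ)/def2-SVP, B3LYP-D3(BJ)/def2-TZVP//B3LYP-D3(BJ)/def2-SVP raises the barrier, counted from the separated molecules, by 3.8 kcal/mol; both barriers are in electronic energy in the gas phase. Then the next shift. Set against B3LYP-D3(BJ)/def2-SVP, ωB97M-V/def2-TZVP//B3LYP-D3(BJ)/def2-SVP raises the barrier, counted from the separated molecules, by 3.6 kcal/mol; both barriers are in electronic energy in the gas phase. One more remains. Set against B3LYP-D3(BJ)/def2-SVP, ωB97X-D/def2-SVP//B3LYP-D3(BJ)/def2-SVP raises the barrier, counted from the separated molecules, by 2.6 kcal/mol; both barriers are in electronic energy in the gas phase.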